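In `COC(=O)[C:7]([C:5](C)=[CH2:1])=[CH2:3].FC[CH:2]=[O:9]>>COC(=O)[C:7]1=[C:5](C)[CH2:1][O:9][C@H:2](CF)[CH2:3]1`, two bonds have to be made, C3-C2 and C1-O9, and no bond breaks outright. C2-O9 drops to a single bond, C3-C7 and C5-C1 each drop to a single bond, and C7-C5 rises to a double bond. C3 and C1 are the two methylene ends of the diene, C5 carries the methyl group and C7 the ester group. C2 is the aldehyde carbon, which bears the fluoromethyl group, and O9 is its oxygen. The new ring of the product runs through C7, C5, C1, O9, C2 and C3 and has six members. The step drawn here, read from left to right, is a hetero-Diels-Alder reaction of a diene with a heterodienophile. At the saddle point the reacting atoms form a ring of six atoms, and the shape is exo. That saddle point and the minima on both sides were optimised at B3LYP-D3(BJ)/def2-SVP; each other level named below is a single point on those geometries. Two questions stand open. How high is the barrier at each level, and how far does each value lie from the one at the geometry's own level?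

The level is B3LYP-D3(BJ)/def2-SVP in the gas phase, the energies are given in electronic energy and a barrier is counted from the separated molecules, unless something else is named. The step has a 16.1 kcal/mol barrier at B3LYP-D3(BJ)/def2-SVP in the gas phase, in electronic energy, above the separated molecules. Its two sides are separated by a -35.9 kcal/mol reaction energy at B3LYP-D3(BJ)/def2-SVP in the gas phase, in electronic energy, between the separate, relaxed molecules of the two sides.

The next level keeps the basis set and leaves out the dispersion term. The same structures now give a 23.0 kcal/mol barrier at B3LYP/def2-SVP//B3LYP-D3(BJ)/def2-SVP in the gas phase, in electronic energy, above the separated molecules. Between the two sides stands a -30.4 kcal/mol reaction energy at B3LYP/def2-SVP//B3LYP-D3(BJ)/def2-SVP in the gas phase, in electronic energy, between the separate, relaxed molecules of the two sides. At B3LYP-D3(BJ)/def2-SVP, in electronic energy, the D3(BJ) dispersion term lowers the barrier, counted from the separated molecules, by 6.9 kcal/mol.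

Now the basis set changes, with the dispersion term kept. This level assigns the step a 15.5 kcal/mol barrier at B3LYP-D3(BJ)/6-31G(d)//B3LYP-D3(BJ)/def2-SVP in the gas phase, in electronic energy, above the separated molecules. For the two sides it yields a -35.3 kcal/mol reaction energy at B3LYP-D3(BJ)/6-31G(d)//B3LYP-D3(BJ)/def2-SVP in the gas phase, in electronic energy, between the separate, relaxed molecules of the two sides. In electronic energy in the gas phase, the change from B3LYP-D3(BJ)/def2-SVP to B3LYP-D3(BJ)/6-31G(d)//B3LYP-D3(BJ)/def2-SVP moves the barrier, counted from the separated molecules, by 0.6 kcal/mol: the two values count as about the same.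

The remaining two levels differ from the geometry's own level in both functional and basis set. One of them assigns the step a 21.8 kcal/mol barrier at M06-2X/6-311+G(d,p)//B3LYP-D3(BJ)/def2-SVP in the gas phase, in electronic energy, above the separated molecules. Its value for the two sides is a -36.4 kcal/mol reaction energy at M06-2X/6-311+G(d,p)//B3LYP-D3(BJ)/def2-SVP in the gas phase, in electronic energy, between the separate, relaxed molecules of the two sides. In electronic energy in the gas phase, the change from B3LYP-D3(BJ)/def2-SVP to M06-2X/6-311+G(d,p)//B3LYP-D3(BJ)/def2-SVP raises the barrier, counted from the separated molecules, by 5.7 kcal/mol. The other level yields a 23.0 kcal/mol barrier at ωB97M-V/def2-TZVP//B3LYP-D3(BJ)/def2-SVP in the gas phase, in electronic energy, above the separated molecules. For the two sides it has a -35.0 kcal/mol reaction energy at ωB97M-V/def2-TZVP//B3LYP-D3(BJ)/def2-SVP in the gas phase, in electronic energy, between the separate, relaxed molecules of the two sides. In electronic energy in the gas phase, the change from B3LYP-D3(BJ)/def2-SVP to ωB97M-V/def2-TZVP//B3LYP-D3(BJ)/def2-SVP raises the barrier, counted from the separated molecules, by 6.9 kcal/mol.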